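Which bonds have to be made and broken in `N[CH2:8][CH2:3][OH:6].CC(C)[C:4](=[O:10])[NH2:9]>>[O:6]=[CH2:3].CC(C)[C:4]([OH:10])([NH2:9])[CH2:8]N`? C4-C8 and O10-H6 form, and C3-C8 and O6-H6 break. Read along the structures, C8 with its amino group leaves C3 and ends on C4, while H6 leaves O6 and ends on O10. C3-O6 rises to a double bond, and C4-O10 drops to a single bond. What remains of C3 and O6 is `C=O`.

A sceptic asks next where the geometries come from. At the saddle point six of the seven named atoms form a ring, and C4-N9, a bond that changes only in its computed order, lies outside it. The saddle point and the minima on both sides were optimised at B3LYP-D3(BJ)/def2-SVP, and every other level is a single point on those geometries. Three questions stay open. How high is the barrier at the geometry's own level? What do the other levels give for this saddle point? And how far does each of them stand from the geometry's own level?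

Before any figure enters, the terms have to be fixed: barriers are counted from the separated molecules; unless something else is named they are given in electronic energy, in the gas phase, at B3LYP-D3(BJ)/def2-SVP. The place to start is the geometry's own level, where the calculation has a 69.7 kcal/mol barrier in electronic energy above the separated molecules at B3LYP-D3(BJ)/def2-SVP in the gas phase. What does a single point on the same basis set give? It brings a 79.4 kcal/mol barrier in electronic energy above the separated molecules at B3LYP/def2-SVP//B3LYP-D3(BJ)/def2-SVP in the gas phase. A second basis set comes with two further levels. One of them yields a 78.7 kcal/mol barrier in electronic energy above the separated molecules at M06-2X/def2-TZVP//B3LYP-D3(BJ)/def2-SVP in the gas phase. The other yields an 80.5 kcal/mol barrier in electronic energy above the separated molecules at ωB97M-V/def2-TZVP//B3LYP-D3(BJ)/def2-SVP in the gas phase.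

The barrier is one end of the matter, and the products are the other. What separates the two sides once all the molecules have relaxed? The geometry's own level has a reaction energy of 22.9 kcal/mol in electronic energy between the separate, relaxed molecules of the two sides at B3LYP-D3(BJ)/def2-SVP in the gas phase. The single point on the same basis set brings a reaction energy of 26.3 kcal/mol in electronic energy between the separate, relaxed molecules of the two sides at B3LYP/def2-SVP//B3LYP-D3(BJ)/def2-SVP in the gas phase. On the second basis set stand a reaction energy of 22.3 kcal/mol in electronic energy between the separate, relaxed molecules of the two sides at M06-2X/def2-TZVP//B3LYP-D3(BJ)/def2-SVP in the gas phase and a reaction energy of 21.8 kcal/mol in electronic energy between the separate, relaxed molecules of the two sides at ωB97M-V/def2-TZVP//B3LYP-D3(BJ)/def2-SVP in the gas phase.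

That leaves the third question, the size of each shift in the barrier, taken level by level in the same order. On the same basis set, set against B3LYP-D3(BJ)/def2-SVP, B3LYP/def2-SVP//B3LYP-D3(BJ)/def2-SVP raises the barrier, counted from the separated molecules, by 9.7 kcal/mol, both in electronic energy in the gas phase. Turning to the second basis set, set against B3LYP-D3(BJ)/def2-SVP, M06-2X/def2-TZVP//B3LYP-D3(BJ)/def2-SVP raises the barrier, counted from the separated molecules, by 8.9 kcal/mol, both in electronic energy in the gas phase. And for the remaining level, set against B3LYP-D3(BJ)/def2-SVP, ωB97M-V/def2-TZVP//B3LYP-D3(BJ)/def2-SVP raises the barrier, counted from the separated molecules, by 10.8 kcal/mol, both in electronic energy in the gas phase.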